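`[CH:1]#[N+:5][O-:9].CC/[CH:7]=[CH:6]/C=O>>CC[C@@H:7]1[CH:1]=[N:5][O:9][C@H:6]1C=O`

`Cl[C:1]#[N+:5][O-:9].CC/[CH:7]=[CH:6]/C=O>>CC[C@@H:7]1[C:1](Cl)=[N:5][O:9][C@H:6]1C=O`

Each of the two reactions drawn here, read from left to right, is a 1,3-dipolar cycloaddition of a nitrile oxide to an alkene.

The alkene is the same in the hydrogen member and the chloro member: a five-carbon aldehyde with the double bond C7-C6 drawn trans, an ethyl group on C7 and the formyl group on C6. The other molecule in each reaction is a nitrile oxide, a chain of C1, N5 and O9 with a triple bond between C1 and N5, a formal positive charge on N5 and a formal negative charge on O9. In both reactions, two bonds form: C1-C7 joins the carbon end of the nitrile oxide to the ethyl-bearing alkene carbon, and O9-C6 joins its oxygen end to the formyl-bearing alkene carbon. No bond breaks as drawn. C7-C6 drops to a single bond, and C1-N5 is drawn as a double bond in the products. The one group that differs sits on C1, an atom that gains a bond: the hydrogen member has a hydrogen atom there, and the chloro member has a chlorine atom. Each product is an uncharged five-membered ring of C1, N5, O9, C6 and C7 that keeps the ethyl and formyl groups and the group on C1, with stereocentres at C6 and C7.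

Every barrier below is computed at B3LYP-D3(BJ)/def2-SVP in the gas phase; the zero of both barriers is the separated molecules; at 1.0 kcal/mol or less a gap counts as too close to call; both kinds of energy are computed on one set of geometries, optimised at B3LYP-D3(BJ)/def2-SVP, with the harmonic frequencies from there; 298.15 K and 1 atm, ideal gas, are the conditions of the free energies; two freely moving molecules have become one body at the saddle point, which trades translation and rotation for vibration, and the free energy counts this trade where the electronic energy does not.

The hydrogen member comes to a barrier of 9.3 kcal/mol in electronic energy, the chloro member to one of 3.2 kcal/mol, a gap of 6.1 kcal/mol with the chloro member as the lower.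

The barriers in free energy are 21.6 kcal/mol for the hydrogen member and 17.5 kcal/mol for the chloro member; the gap is 4.1 kcal/mol, and the lower barrier is the chloro member's.

From electronic energy to free energy the hydrogen member's barrier moves by +12.3 kcal/mol and the chloro member's by +14.3 kcal/mol: the gap (the chloro member's barrier less the hydrogen member's) goes from -6.1 kcal/mol to -4.1 kcal/mol and so moves by 2.0 kcal/mol.

With 781 pairs of 884 reactions of this class counted, the median size of a barrier's move is 13.0 kcal/mol, that of a gap's move 0.4 kcal/mol; 0.8 kcal/mol or less is the move of eight gaps in ten; among the 445 pairs with a called gap in electronic energy the order is the same in free energy for 367, the other way round for none and too close to call for 78; this pair is among those counted.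

Should a further pair of this class come up, carry the gap over from electronic energy to free energy unchanged and allow 0.8 kcal/mol, which covers eight cases of ten; a single barrier is another matter: its median move, 13.0 kcal/mol, is at least twice the gap's, 0.4 kcal/mol; these numbers are on the change of the kind of energy alone, not on how true the harmonic treatment is.

This pair's gap moves by 2.0 kcal/mol, beyond the allowance of 0.8 kcal/mol; the pair's order holds: the chloro member has the lower barrier in electronic energy and in free energy.

How often such an estimate holds was counted on some computed cases of the class; for further cases it may hold less often.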